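`CC[c:6]1o[cH:8][cH:3][cH:7]1.CC(=O)/[CH:4]=[CH:5]/Cl`

Six atoms carry every change in this step, and at the saddle point C6, C7, C3, C8, C4 and C5 form a ring of six atoms, in the endo shape, with the acetyl carbonyl group s-cis to the C5-C4 double bond. What has to be known about that ring? Begin with the drawn structures. The furan `CC[c:6]1o[cH:8][cH:3][cH:7]1` brings C6, C7, C3 and C8; C6 bears the ethyl group, and the ring oxygen joins C6 to C8. The chloro enone `CC(=O)/[CH:4]=[CH:5]/Cl` brings C4, which bears the acetyl group, and C5, which bears the chlorine. C6-C5 forms and C8-C4 forms. C6-C7 drops to a single bond, C3-C8 drops to a single bond, C5-C4 drops to a single bond, and C7-C3 rises to a double bond. The result is the oxygen-bridged bicycle `CC[C@@:6]12O[C@@H:8]([CH:3]=[CH:7]1)[C@@H:4](C(C)=O)[C@@H:5]2Cl`.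

How high is the barrier, and by what convention is it counted? A convention comes before any figure: unless something else is named, an energy here is an electronic energy at B3LYP-D3(BJ)/def2-SVP in the gas phase, and a barrier is counted from the separated molecules. The saddle point and the minima were optimised at B3LYP-D3(BJ)/def2-SVP, and there the calculation finds a barrier of 15.2 kcal/mol in electronic energy above the separated molecules at B3LYP-D3(BJ)/def2-SVP in the gas phase. What does the step return once both bonds are closed? The same geometries yield a reaction energy in electronic energy between the separate, relaxed molecules of the two sides at B3LYP-D3(BJ)/def2-SVP in the gas phase that comes to -9.7 kcal/mol.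

What does the barrier come to when the energy is taken anew on these optimised structures? The sceptic wants each answer with its full name. The next calculation gives a barrier of 11.8 kcal/mol in electronic energy above the separated molecules at PBE0-D3(BJ)/def2-SVP//B3LYP-D3(BJ)/def2-SVP in the gas phase. As for the shift, in electronic energy in the gas phase, the change from B3LYP-D3(BJ)/def2-SVP to PBE0-D3(BJ)/def2-SVP//B3LYP-D3(BJ)/def2-SVP lowers the barrier, counted from the separated molecules, by 3.4 kcal/mol. And the reaction energy there? The molecules of the two sides show a reaction energy in electronic energy between the separate, relaxed molecules of the two sides at PBE0-D3(BJ)/def2-SVP//B3LYP-D3(BJ)/def2-SVP in the gas phase that comes to -18.1 kcal/mol.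

What is still to be asked? The step is then put at a barrier of 17.8 kcal/mol in electronic energy above the separated molecules at ωB97X-D/def2-SVP//B3LYP-D3(BJ)/def2-SVP in the gas phase. For the two sides of the reaction there is a reaction energy in electronic energy between the separate, relaxed molecules of the two sides at ωB97X-D/def2-SVP//B3LYP-D3(BJ)/def2-SVP in the gas phase that comes to -15.0 kcal/mol. Which way is the barrier shifted against the level of the geometry, and by how much? Computed on the same structures, in electronic energy in the gas phase, the change from B3LYP-D3(BJ)/def2-SVP to ωB97X-D/def2-SVP//B3LYP-D3(BJ)/def2-SVP raises the barrier, counted from the separated molecules, by 2.6 kcal/mol.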